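`CC[C:6]1=[CH:8][CH:3]=[CH:7][S:1][C:2]1(C)C`

Two methyl groups sit on C2, the saturated ring carbon, which is bonded to S1 and to C6. C6 carries an ethyl group. C7, the other carbon bonded to sulfur, bears one hydrogen, and so do C3 and C8 in the ring.

The reaction is `CC[C:6]1=[CH:8][CH:3]=[CH:7][S:1][C:2]1(C)C>>CC[C:6](/[CH:8]=[CH:3]\[CH:7]=[S:1])=[C:2](C)C`.

As drawn, from left to right, this step is a six-electron ring opening of a 2H-thiopyran, in which the bond from sulfur to the saturated ring carbon breaks, to an open-chain thiocarbonyl compound with a cis middle double bond.

The reactant is a six-membered ring of five carbons and one sulfur, with double bonds at C6-C8 and C3-C7 and single bonds from sulfur to C7 and C2. S1-C2 breaks and the ring opens. C6-C8 drops to a single bond, and C3-C7 drops to a single bond. C8-C3 rises to a double bond, C2-C6 rises to a double bond, and S1-C7 rises to a double bond. In the open chain, sulfur now bears C7 alone, as a thiocarbonyl end. At the far end, C2 holds its two methyl groups on a new double bond to C6, and C6 bears the ethyl group and the chain through C8.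

Geometries from B3LYP-D3(BJ)/def2-SVP; on them electronic energies in the gas phase, barriers from the reactant at its lowest located minimum. This step's barrier is 23.5 kcal/mol at B3LYP-D3(BJ)/def2-SVP and 23.7 kcal/mol at B3LYP-D3(BJ)/def2-TZVP: it moves by +0.2 kcal/mol. Of its class 290 steps are computed alike: for them that move has a median of +0.3 kcal/mol, and eight of ten lie between +0.1 kcal/mol and +0.7 kcal/mol: this step lies inside that span. The class's median move, +0.3 kcal/mol, is slight, and the allowance is what counts; on a next step computed alike the B3LYP-D3(BJ)/def2-SVP barrier and the class's median together estimate the barrier that B3LYP-D3(BJ)/def2-TZVP would give, allowance 0.4 kcal/mol: eight of ten or more of the counted steps lay inside. Left as they are, this step's two barriers are 0.2 kcal/mol apart; the sum with the median, 23.8 kcal/mol, is 0.1 kcal/mol off, within the allowance. The 290 steps counted include this step. On the same geometries the more reliable ωB97M-V/def2-TZVP gives this step a barrier of 32.0 kcal/mol.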